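On seeing the two structures, the forecaster thought of a three-nitrogen chain adding across a terminal carbon-carbon double bond to close a ring. Let us draw what we have before we go on with that reasoning. The reaction is `N#CC[N:7]=[N+:3]=[N-:9].CCC[CH:2]=[CH2:4]>>CCC[C@@H:2]1[N:7](CC#N)[N:3]=[N:9][CH2:4]1`, and partner A is `N#CC[N:7]=[N+:3]=[N-:9]`, which bears N3, N7 and N9, and partner B is `[CH2:4]=[CH:2]CCC`, which bears C2 and C4. N7 carries the cyanomethyl group, N3 sits in the middle of the chain, and N9 is its free end. On the other molecule C2 carries the propyl chain and C4 is the methylene end. Two new bonds are needed: N7-C2 forms and N9-C4 forms, and the product `CCC[C@H]1CN=NN1CC#N` has a ring of five atoms as drawn.

Now the forecast. The forecaster reasoned that neither molecule is strongly polarised, so the climb should be a demanding one. It reasoned that the cyano group, set one carbon away from N7, should pull the barrier down only slightly. For the geometry, the forecaster argued that the contact between the two unsubstituted ends should be the tighter one, since it thought the largest frontier-orbital coefficients sit there. The contact between the two substituted atoms was expected to stay wider, since both atoms carry groups. The forecaster judged that both separations would still stand above their final values, and it concluded that the saddle point should be central.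

We turn to the calculation, geometry first. In the optimised saddle point the reacting atoms form a ring of five atoms, and the path has a single stage. For the bond between the substituted atoms we find an N7-C2 distance of 2.22 Å at the transition state, against an N7-C2 distance of 1.47 Å at the product end of the path. On this separation, the blind forecast of 2.35 Å for N7-C2 at the transition state came out 0.13 Å too long, which counts as a hit. At the unsubstituted ends the structure has an N9-C4 distance of 2.13 Å. The forecast of 2.15 Å for N9-C4 came out 0.02 Å too long, which counts as a hit.

How far have the bonds come at that point? A word on terms: by bond order is meant the Wiberg bond order in the IAO basis, by charge the IAO charge, at B3LYP-D3(BJ)/def2-SVP. On that scale N7-C2 has covered 30% of the way to its product bond order at the transition state, and N9-C4 has covered 37% of the way to its product bond order. We can also note that on average the two forming bonds stand at 34% of their change in bond order. The old bonds give the companion reading, with a C2-C4 bond order of 1.56 and an N3-N9 bond order of 2.11. As to where the saddle point lies along the way, the blind forecast that the transition state would be central does not hold: the saddle point is early.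

That leaves the energy, and we need our convention on the board: the level is M06-2X/def2-TZVP//B3LYP-D3(BJ)/def2-SVP in the gas phase and the energies are given in electronic energy, unless something else is named; a barrier is counted from the separated molecules. At the geometry level we can take the climb apart, and the 20.9 kcal/mol of electronic energy to distort partner A, the 6.5 kcal/mol of electronic energy to distort partner B and the electronic interaction energy of -16.1 kcal/mol between them add up to the barrier of 11.3 kcal/mol in electronic energy above the separated molecules at B3LYP-D3(BJ)/def2-SVP in the gas phase. The final single-point energies yield a barrier of 19.9 kcal/mol in electronic energy above the separated molecules at M06-2X/def2-TZVP//B3LYP-D3(BJ)/def2-SVP in the gas phase. For the height of the climb, the blind forecast of 22.0 kcal/mol for the barrier in electronic energy above the separated molecules at M06-2X/def2-TZVP//B3LYP-D3(BJ)/def2-SVP in the gas phase came out 2.1 kcal/mol too high.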